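The bonds to be made and broken are read from the labelled atoms of `CC(=O)[N-:8][N+:1](C)=[CH2:5].C[C:2](C)=[CH2:9]>>CC(=O)[N:8]1[N:1](C)[CH2:5][CH2:9][C:2]1(C)C`. The step drawn here, read from left to right, is a 1,3-dipolar cycloaddition of an azomethine imine to an alkene. Two bonds form: C5-C9 joins the methylene carbon of one molecule to the methylene carbon of the other, and N8-C2 joins the negatively charged nitrogen to the alkene carbon that carries the methyl groups. C5-N1, a double bond in the azomethine imine, drops to a single bond. C9-C2, the double bond of the alkene, drops to a single bond in the same step. In the azomethine imine `[CH2:5]=[N+:1](C)[N-:8]C(C)=O`, N1 carries the formal positive charge and a methyl group, N8 carries the formal negative charge and an acetyl group, and C5 is a terminal methylene group. The two ends of the alkene `[CH2:9]=[C:2](C)C` differ as drawn: C9 is a terminal methylene group with two hydrogens, whereas C2 bears two methyl groups and no hydrogen. The product `CC(=O)N1N(C)CCC1(C)C` is a saturated five-membered ring with two neighbouring nitrogen atoms. Neither formal charge remains in it. The acetyl-bearing nitrogen of this ring stands next to the ring carbon with the two methyl groups, and the methyl-bearing nitrogen stands next to a ring methylene group. The geometries, the harmonic frequencies and the energies all come from one level, B3LYP-D3(BJ)/def2-SVP in the gas phase; the class is one in which two molecules become one; a reaction energy here is the product side's energy less the reactant side's, taken between the separate, relaxed molecules of the two sides; each species counts as an ideal gas at 1 atm, 298.15 K. This step's reaction energy: -46.5 kcal/mol in electronic energy, -27.5 kcal/mol in free energy; the correction is +19.0 kcal/mol. The entropy term alone comes to +15.4 kcal/mol: the product is one molecule where two moved and turned freely, and that motion is now vibration; beside the entropy term stands +3.6 kcal/mol of zero-point energy and thermal enthalpy. Class aside, over 22,021 computed steps in which two molecules become one, none larger than 28 non-hydrogen atoms, the corrections have their median at +18.1 kcal/mol; +16.1 kcal/mol to +19.7 kcal/mol holds four in five; for a similar step of a class not counted here: add 18.1 kcal/mol to its electronic reaction energy; margin 2.0 kcal/mol. That margin comes from the classes counted, most of them cycloadditions, and does not hold for every class: many steps that join two molecules add only about 15 kcal/mol. +18.7 kcal/mol is the median correction of 238 counted steps of this one class; four in five of them lie from +17.7 kcal/mol to +19.7 kcal/mol; this step's own correction lies inside that range. For a further step of the class: add 18.7 kcal/mol to its electronic reaction energy to obtain the one in free energy; margin 1.0 kcal/mol, as far as that range reaches from the median; the two margins come from how far the corrections scatter; the error of the level itself is in neither. On this step, by the count of molecules alone, -46.5 kcal/mol plus 18.1 kcal/mol gives -28.4 kcal/mol, 0.9 kcal/mol from the computed -27.5 kcal/mol: inside the count's margin of 2.0 kcal/mol. By the class's median, -46.5 kcal/mol plus 18.7 kcal/mol, the estimate for this step is -27.8 kcal/mol: a gap of 0.3 kcal/mol to the computed -27.5 kcal/mol, inside the class's margin of 1.0 kcal/mol; on this step the class's rule is the closer of the two.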